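How high is the barrier of the step `C[S:6][O:9][CH2:8][C:1]#[C:7]c1ccccc1>>C[S@:6](=[O:9])[C:7](c1ccccc1)=[C:1]=[CH2:8]`, and how does that figure vary with its starting point, level and medium?

S6 carries a methyl group and is bonded to O9. O9 is bonded to the methylene carbon C8, C8 to the alkyne carbon C1, and the other alkyne carbon, C7, carries the phenyl ring. In the drawn product S6 stands on C7 and keeps both O9 and the methyl group, while C8 is the methylene end of an allene. C7-S6 forms, C8-O9 breaks, O9-S6 rises to a double bond, C1-C8 rises to a double bond, and the triple bond C7-C1 becomes a double bond. The step drawn here, read from left to right, is a [2,3]-sigmatropic rearrangement of a propargylic sulfenate to an allenyl sulfoxide. At the transition state the reacting atoms form a ring of five atoms.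

The forecaster reasoned that the weak sulfur-oxygen bond and the nucleophilic sulfur would favour the shift. It reasoned that the carbon-oxygen bond at C8 would be ready to break beside the pi system. The forecaster thought the linear alkyne would have to bend considerably to let C7 reach S6, and it judged that bending to be costly. It reasoned that the phenyl ring on C7 would help through conjugation. The forecaster expected the strong sulfoxide double bond to outweigh the weak single bond that it would replace, and it thought the change from alkyne to allene would be roughly neutral. The forecaster concluded that the product should lie below the reactant.

Here the level is ωB97M-V/def2-TZVP//B3LYP-D3(BJ)/def2-SVP in the gas phase, energies are told in electronic energy and a barrier is measured from the reactant at its lowest located minimum, save where something else is named. The calculation places the saddle point at a barrier of 22.7 kcal/mol above the reactant at its lowest located minimum, in electronic energy at ωB97M-V/def2-TZVP//B3LYP-D3(BJ)/def2-SVP in the gas phase. The blind forecast of 23.0 kcal/mol for the barrier in electronic energy above the reactant at its lowest located minimum at ωB97M-V/def2-TZVP//B3LYP-D3(BJ)/def2-SVP in the gas phase was 0.3 kcal/mol too high, which counts as a hit.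

The path has a starting point of its own, and from there comes a barrier of 22.7 kcal/mol above the minimum at the reactant end of the path, in electronic energy at ωB97M-V/def2-TZVP//B3LYP-D3(BJ)/def2-SVP in the gas phase.

Next comes the level of theory. On the geometries optimised at B3LYP-D3(BJ)/def2-SVP, the saddle point's and those of the minima on both sides, the barrier in electronic energy above the reactant at its lowest located minimum in the gas phase comes to 21.7 kcal/mol at B3LYP-D3(BJ)/def2-SVP, 16.4 kcal/mol at B3LYP-D3(BJ)/def2-TZVP, 24.9 kcal/mol at M06-2X/def2-TZVP, 22.5 kcal/mol at PBE0-D3(BJ)/def2-SVP and 22.7 kcal/mol at ωB97M-V/def2-TZVP. The shifts against the level of the geometries can be taken one at a time. In electronic energy in the gas phase, the change from B3LYP-D3(BJ)/def2-SVP to B3LYP-D3(BJ)/def2-TZVP//B3LYP-D3(BJ)/def2-SVP lowers the barrier, counted from the reactant at its lowest located minimum, by 5.3 kcal/mol. Then, in electronic energy in the gas phase, the change from B3LYP-D3(BJ)/def2-SVP to M06-2X/def2-TZVP//B3LYP-D3(BJ)/def2-SVP raises the barrier, counted from the reactant at its lowest located minimum, by 3.2 kcal/mol. Finally, in electronic energy in the gas phase, the change from B3LYP-D3(BJ)/def2-SVP to PBE0-D3(BJ)/def2-SVP//B3LYP-D3(BJ)/def2-SVP moves the barrier, counted from the reactant at its lowest located minimum, by 0.8 kcal/mol: the two values count as about the same.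

The medium comes last, with two continuum treatments for each solvent. The barrier, counted from the reactant at its lowest located minimum, moves by 0.3 kcal/mol on the way from the gas phase into a conductor-like polarizable continuum model of acetonitrile, at B3LYP-D3(BJ)/def2-SVP, in electronic energy: the two values count as about the same, and the barrier, counted from the reactant at its lowest located minimum, moves by 0.2 kcal/mol on the way from the gas phase into the SMD (solvation model based on density) continuum model of acetonitrile, at B3LYP-D3(BJ)/def2-SVP, in electronic energy: the two values count as about the same. For the other solvent, the barrier, counted from the reactant at its lowest located minimum, moves by 0.1 kcal/mol on the way from the gas phase into a conductor-like polarizable continuum model of toluene, at B3LYP-D3(BJ)/def2-SVP, in electronic energy: the two values count as about the same, and the barrier, counted from the reactant at its lowest located minimum, moves by 0.5 kcal/mol on the way from the gas phase into the SMD (solvation model based on density) continuum model of toluene, at B3LYP-D3(BJ)/def2-SVP, in electronic energy: the two values count as about the same.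

The step comes with a reaction energy of -1.6 kcal/mol between the minima at the two ends of the path, in electronic energy at ωB97M-V/def2-TZVP//B3LYP-D3(BJ)/def2-SVP in the gas phase. The calculation also reports a reaction energy of -1.6 kcal/mol between the reactant and the product, each at its lowest located minimum, in electronic energy at ωB97M-V/def2-TZVP//B3LYP-D3(BJ)/def2-SVP in the gas phase. It likewise assigns a reaction energy of 7.6 kcal/mol between the minima at the two ends of the path, in electronic energy at B3LYP-D3(BJ)/def2-SVP in the gas phase. The blind forecast of -18.0 kcal/mol for the reaction energy in electronic energy between the reactant and the product, each at its lowest located minimum at ωB97M-V/def2-TZVP//B3LYP-D3(BJ)/def2-SVP in the gas phase was 16.4 kcal/mol too low.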